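Reacting atoms in `C/[CH:2]=[CH:4]/[CH:7]=[CH:9]/CO.c1coc([CH:6]=[O:5])n1>>C[C@H:2]1[CH:4]=[CH:7][C@@H:9](CO)[O:5][C@H:6]1c1ncco1`, group by group: C2 carries a methyl group and C9 a hydroxymethyl group, at the two ends of the four-carbon unit. C4 and C7, the inner carbons, carry only hydrogen. C6 is the aldehyde carbon, and its neighbour is a five-membered ring holding one oxygen and one nitrogen. O5 is the aldehyde oxygen.

Two bonds form, C2-C6 and C9-O5, and the product has a six-membered ring. C4-C7 rises to a double bond. C2-C4 drops to a single bond, as do C7-C9 and C6-O5. The product keeps the methyl group on C2, next to C6, and the hydroxymethyl group on C9, next to O5.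

As drawn, from left to right, this step is a hetero-Diels-Alder reaction of a diene with a heterodienophile.

The transition state is endo, and the reacting atoms form a ring of six atoms. How high does this step climb? And when somebody quotes the barrier of this one saddle point, which number do they mean, given that several kinds of energy belong to the same structure?

I want one convention fixed before any number: unless the sentence names something else, read every energy as electronic energy at ωB97M-V/def2-TZVP on geometries from B3LYP-D3(BJ)/def2-SVP in the gas phase and every barrier as measured from the separated molecules. On that convention the calculation gives a barrier of 16.9 kcal/mol at ωB97M-V/def2-TZVP//B3LYP-D3(BJ)/def2-SVP in the gas phase, in electronic energy, above the separated molecules.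

What does each further term make of that starting number? Zero-point energy comes in first, with a barrier of 18.9 kcal/mol at ωB97M-V/def2-TZVP//B3LYP-D3(BJ)/def2-SVP in the gas phase, in electronic energy with zero-point energy, above the separated molecules. Enthalpy is next, with a barrier of 18.0 kcal/mol at ωB97M-V/def2-TZVP//B3LYP-D3(BJ)/def2-SVP in the gas phase, in enthalpy, above the separated molecules. Free energy then brings a barrier of 32.5 kcal/mol at ωB97M-V/def2-TZVP//B3LYP-D3(BJ)/def2-SVP in the gas phase, in free energy (harmonic, 1 atm), above the separated molecules. Changing the treatment of the low modes gives a barrier of 33.3 kcal/mol at ωB97M-V/def2-TZVP//B3LYP-D3(BJ)/def2-SVP in the gas phase, in free energy (low modes after Grimme, 1 atm), above the separated molecules.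

The standard state is the reference concentration at which every species is taken when its free energy is counted, and for dissolved species that reference is the molar one. Moving to that reference gives a barrier of 30.6 kcal/mol at ωB97M-V/def2-TZVP//B3LYP-D3(BJ)/def2-SVP in the gas phase, in free energy (harmonic, 1 M), above the separated molecules. The same move on the low-mode treatment gives a barrier of 31.4 kcal/mol at ωB97M-V/def2-TZVP//B3LYP-D3(BJ)/def2-SVP in the gas phase, in free energy (low modes after Grimme, 1 M), above the separated molecules.

All of these belong to one saddle point. Where does the step lead?

The step shows a reaction energy of -17.3 kcal/mol at B3LYP-D3(BJ)/def2-SVP in the gas phase, in electronic energy, between the minima at the two ends of the path. The step has a reaction energy of -21.9 kcal/mol at ωB97M-V/def2-TZVP//B3LYP-D3(BJ)/def2-SVP in the gas phase, in electronic energy, between the minima at the two ends of the path.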